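`C=[C:9](/[N:4]=[CH:8]\C)[NH2:7]`

I start with the ring of reacting atoms: N7, C8, N4 and C9, four of them at the saddle point. The reactant is `C=[C:9](/[N:4]=[CH:8]\C)[NH2:7]`. I read it atom by atom. C9 carries a methylene end by a double bond, the amino nitrogen N7, and the imine nitrogen N4. N4 is doubly bonded to C8, and C8 carries a methyl group and one hydrogen. So N7 and C8 are both tied to the same short chain, through C9 and N4.

Now the product, `[CH2-][C:9]1=[N:4][C@@H:8](C)[NH2+:7]1`. One new bond is drawn: N7-C8 forms. I commit to that. What goes with it in the drawing? C8-N4 drops to a single bond. C9-N4 rises to a double bond, and the bond from C9 to the methylene carbon drops to a single bond. The methylene carbon outside the ring ends with a negative formal charge, and N7, still holding both its hydrogens, ends with a positive one. No hydrogen moves. A neutral chain becomes a small ring with separated formal charges.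

That settles what happens. It does not settle the cost. How high is the climb to this saddle point? And how does the number move when the level changes while the geometries stay as they are?

I need a convention before any energy: the level is B3LYP-D3(BJ)/def2-SVP in the gas phase and the energies are given in electronic energy, unless something else is named; a barrier is counted from the minimum at the reactant end of the path.

I take the geometry's own level to begin with. The calculation finds a barrier in electronic energy above the minimum at the reactant end of the path at B3LYP-D3(BJ)/def2-SVP in the gas phase that comes to 54.7 kcal/mol. For the far side of the path, it finds a reaction energy of 48.8 kcal/mol in electronic energy between the minima at the two ends of the path at B3LYP-D3(BJ)/def2-SVP in the gas phase.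

Next I keep the basis set and take away the correction term in the name. What does the barrier do then? This single point has a barrier in electronic energy above the minimum at the reactant end of the path at B3LYP/def2-SVP//B3LYP-D3(BJ)/def2-SVP in the gas phase that comes to 54.7 kcal/mol. As for the shift, in electronic energy in the gas phase, the change from B3LYP-D3(BJ)/def2-SVP to B3LYP/def2-SVP//B3LYP-D3(BJ)/def2-SVP moves the barrier, counted from the minimum at the reactant end of the path, by 0.1 kcal/mol, which counts as about the same. The product end comes with a reaction energy of 48.6 kcal/mol in electronic energy between the minima at the two ends of the path at B3LYP/def2-SVP//B3LYP-D3(BJ)/def2-SVP in the gas phase.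

One level is left, with another name in both parts. Here the step shows a barrier in electronic energy above the minimum at the reactant end of the path at ωB97M-V/def2-TZVP//B3LYP-D3(BJ)/def2-SVP in the gas phase that comes to 53.7 kcal/mol. Its product end closes my list with a reaction energy of 45.8 kcal/mol in electronic energy between the minima at the two ends of the path at ωB97M-V/def2-TZVP//B3LYP-D3(BJ)/def2-SVP in the gas phase.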